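Read off the drawing, `CC[S:2]([CH2:7][CH3:3])=[N:5]S(=O)(=O)c1cccc(Cl)c1>>[CH2:3]=[CH2:7].CC[S:2][NH:5]S(=O)(=O)c1cccc(Cl)c1` puts two ethyl groups on sulfur S2 and an arenesulfonyl group, its ring carrying a chlorine meta to the sulfonyl sulfur, on nitrogen N5. The step drawn here, read from left to right, is a syn elimination of a sulfilimine over five centres, the nitrogen taking the beta hydrogen, giving an alkene and a sulfenamide. On the left stands one molecule, the sulfilimine `CC[S:2]([CH2:7][CH3:3])=[N:5]S(=O)(=O)c1cccc(Cl)c1`, with no formal charge drawn on any atom. Of its two ethyl groups, the one that reacts is the labelled one: C7 is its methylene carbon, bonded to S2, and C3 is its methyl carbon, which bears H3, the beta hydrogen. On the right stand two molecules. One is ethene, `[CH2:3]=[CH2:7]`, in which C3 and C7 are both methylene ends. The other is the sulfenamide `CC[S:2][NH:5]S(=O)(=O)c1cccc(Cl)c1`. H3-N5 is the new bond on the product side. H3-C3 is gone, and C7-S2 is gone. C3-C7, a single bond on the left, rises to a double bond on the right. The sulfur-nitrogen link between S2 and N5 is drawn double on the left and single on the right. S2 has three neighbours in the reactant and two in the sulfenamide, where the remaining ethyl group is its carbon partner. N5 has two neighbours in the reactant and three in the sulfenamide, the former H3 being the added one. The five centres of the class's name are S2, C7, C3, H3 and N5. Both reaction energies are differences between the separate, relaxed molecules of the two sides, product side less reactant side; everything here is at B3LYP-D3(BJ)/def2-SVP in the gas phase, the geometries and harmonic frequencies too; the class is one in which one molecule becomes two; each species counts as an ideal gas at 1 atm, 298.15 K; what is called the entropy term is minus the temperature times the change of entropy: plus where entropy is lost, minus where it is gained. The correction of this step is -13.7 kcal/mol: its reaction energy is 2.3 kcal/mol in electronic energy and -11.4 kcal/mol in free energy. One molecule ends as two, so vibration has turned into free motion: the entropy term alone comes to -11.6 kcal/mol; beside the entropy term stands -2.1 kcal/mol of zero-point energy and thermal enthalpy. Taking every class together, over 8,900 computed steps in which one molecule becomes two, none larger than 27 non-hydrogen atoms, the middle one of the corrections is -15.2 kcal/mol; four in five stay between -17.1 kcal/mol and -13.4 kcal/mol; where no class is known, the rule by the count of molecules serves: take 15.2 kcal/mol off the electronic reaction energy and keep a margin of 1.9 kcal/mol. That margin comes from the steps counted, most of which lose a small molecule, and does not hold for every class: many steps that split a molecule take off about 18 kcal/mol. In this one class 95 steps are counted: median correction -13.7 kcal/mol, four fifths of them between -15.0 kcal/mol and -13.3 kcal/mol; the step told here stands inside that range. The reaction energy in free energy of a further step of this class is estimated as its electronic reaction energy less 13.7 kcal/mol, the margin being 1.3 kcal/mol, that range's farthest reach from its median, which covers at least four in five of the counted steps; the two margins come from how far the corrections scatter; the error of the level itself is in neither. For this step the estimate by the count of molecules is -12.9 kcal/mol, the computed value -11.4 kcal/mol: 1.5 kcal/mol away, inside the count's margin of 1.9 kcal/mol. The class's rule on this step: 2.3 kcal/mol less 13.7 kcal/mol gives -11.4 kcal/mol, which is the computed value to the tenth; here the class's rule comes nearer.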